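Read with its labels, the step is `C[C:8]#[N+:2][CH-:5]/[C:7](C)=[N:9]/c1cccc(C#N)c1>>C[c:8]1[n:2][cH:5][c:7](C)[n:9]1-c1cccc(C#N)c1`.

As drawn, from left to right, this step is a ring closure of a C-imidoyl nitrile ylide to an imidazole.

Which groups sit at the reacting atoms? C8 carries a methyl group, and C7 carries a second methyl group. N9 carries a phenyl ring with a cyano group meta to the ring carbon bonded to N9. C5 carries one hydrogen.

What is the molecule on the left? It is an open chain with two formal charges on neighbouring atoms: plus on N2 and minus on C5. C8 and N2 are joined by a triple bond, and C7 and N9 by a double bond. The chain ends in C8 on one side and N9 on the other, and these two atoms share no bond.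

What is the molecule on the right? It is a neutral five-membered ring of three carbons and two nitrogens, the imidazole, and it holds the same atoms as the molecule on the left. Each side of the arrow has one molecule.

Which bond is new? C8-N9 forms and closes the ring, and it is the one new bond as drawn. No bond is gone.

Which bonds change their order in the drawing? C8-N2 drops from a triple to a double bond. C7-N9 drops to a single bond. C5-C7 rises to a double bond. The plus on N2 and the minus on C5 are absent from the right-hand structure.

In this class one molecule becomes another; both reaction energies are differences between the reactant and the product, each at its lowest located minimum, product side less reactant side; geometries, harmonic frequencies and energies are all computed at B3LYP-D3(BJ)/def2-SVP in the gas phase; free energies are for ideal gases at 298.15 K, each species at 1 atm. This step's reaction energy is -54.3 kcal/mol in electronic energy and -49.8 kcal/mol in free energy: a correction of +4.5 kcal/mol. Zero-point energy and thermal enthalpy give +1.8 kcal/mol of the correction, the entropy term +2.7 kcal/mol.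

Class aside, over 14,077 computed steps in which one molecule becomes another, none larger than 26 non-hydrogen atoms, the middle one of the corrections is 0.0 kcal/mol; four in five stay between -1.7 kcal/mol and +2.8 kcal/mol; for a step whose class is not counted, that gives: the electronic reaction energy as it stands, margin 2.8 kcal/mol.

For the 43 steps counted in this class alone the correction has a median of +4.9 kcal/mol and spans +4.0 kcal/mol to +5.7 kcal/mol in four cases of five; this step's own correction lies inside that range. For a further step of the class: add 4.9 kcal/mol to its electronic reaction energy to obtain the one in free energy; margin 0.9 kcal/mol, that range's farthest reach from its median; neither margin says how accurate a reaction energy is at this level: each measures the spread of the correction.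

Worked on this step, the rule by the count of molecules keeps -54.3 kcal/mol; computed: -49.8 kcal/mol; 4.5 kcal/mol apart, outside the count's margin of 2.8 kcal/mol. The class's rule yields -54.3 kcal/mol plus 4.9 kcal/mol, that is -49.4 kcal/mol, and leaves 0.4 kcal/mol to the computed -49.8 kcal/mol: inside the class's margin of 0.9 kcal/mol; of the two the class's rule lands nearer. B3LYP-D3(BJ)/def2-SVP puts this step's electronic reaction energy too high: on the same geometries ωB97M-V/def2-TZVP gives -61.6 kcal/mol.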